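Bonds to make, reading `C[N+:1](=[CH2:7])[CH2-:9].COC(=O)C[C:2]#[C:6]C>>COC(=O)C[C:2]1=[C:6](C)[CH2:7][N:1](C)[CH2:9]1`: C7-C6 and C9-C2, both new on the product side.

The step drawn here, read from left to right, is a 1,3-dipolar cycloaddition of an azomethine ylide to an alkyne.

Left side, the azomethine ylide: N1 carries the formal positive charge and a methyl group, with a double bond to the methylene carbon C7 and a single bond to C9, a methylene carbon with the formal negative charge. Its partner has a triple bond between C2 and C6. C6 carries a methyl group. C2 carries a methylene group that links it to the carbonyl carbon of a methyl ester. Right side: one neutral molecule with no formal charges, built around a five-membered ring. C7 is bonded to C6, the alkyne carbon with the methyl group, and C9 is bonded to C2, the one with the ester chain. C7-N1 drops to a single bond, and N1 is now an amine nitrogen with three single bonds, to C7, C9 and its methyl group. C6-C2, drawn triple on the left, is drawn double on the right and lies inside the ring.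

By reaction energy is meant the difference between the separate, relaxed molecules of the two sides; all energies are electronic energies in the gas phase; both levels are run on one set of geometries, from B3LYP-D3(BJ)/def2-SVP.

From M06-2X/def2-TZVP to ωB97M-V/def2-TZVP this step's reaction energy goes from -81.8 kcal/mol to -87.2 kcal/mol; the shift is -5.4 kcal/mol.

Among the 482 steps counted for this class, the median shift is -5.5 kcal/mol, with eight of ten between -6.7 kcal/mol and -4.3 kcal/mol; this step is among those counted and lies inside that span.

For a further step of this class, the class's rule gives its reaction energy at ωB97M-V/def2-TZVP as the one at M06-2X/def2-TZVP less 5.5 kcal/mol, allowing 1.2 kcal/mol, that span's farthest reach from its median; the margin is on the shift between the two levels alone, not on how accurate either level is.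

Applied to this step, the rule turns -81.8 kcal/mol into -87.3 kcal/mol (less 5.5 kcal/mol), where ωB97M-V/def2-TZVP gives -87.2 kcal/mol, a gap of 0.1 kcal/mol, inside the margin.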